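What can be read off the drawn structures? The methyl member is `C=[C:7](C)[N:6](C)/[N:4]=N/N>>C=[C:7](C)[N:4](N=[NH2+])[N-:6]C`, and the hydrogen member is `C=[C:7](C)[NH:6]/[N:4]=N/N>>C=[C:7](C)[N:4](N=[NH2+])[NH-:6]`. In each reactant C7 is the inner carbon of a propenyl group: it bears a methyl group, a double bond to a methylene end, and a single bond to N6. N6 is bonded to N4, which opens the nitrogen chain that closes with an amino group.

Which bonds change? N6-C7 breaks and C7-N4 forms, and the three reacting atoms make a three-membered ring at the transition state. In the product N6 is drawn with a formal negative charge, and the terminal nitrogen of the chain with a positive one.

What is varied, and where does it sit? The group on N6 is a methyl group in one member and a hydrogen in the other. It stands directly on an atom that gives up a bond.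

What would one expect from the structures alone? The forecaster reasoned that N6 would take up negative charge as its bond to C7 loosens. It reasoned that a methyl group as a weak donor would make this charge less comfortable, but that its polarizability in the gas phase would spread the charge and should outweigh the donor effect. The forecaster argued that a reactant with two carbon groups on N6 would be destabilized, and that taking C7 off N6 should relieve this. The methyl member was expected to have the lower barrier, with an expected gap of limited size.

How are the energies counted? Here barriers are counted from the reactant as the data set optimised it on its own; unless something else is named they are given in electronic energy, in the gas phase, at B3LYP-D3/TZVP. The energies are the RGD1 data set's own, at B3LYP-D3/TZVP; the set assigned each saddle point to its reaction with a trained classifier and reports no path followed from any of them at a DFT level; bond orders and charges are ours, at B3LYP-D3(BJ)/def2-SVP on the data set's geometries.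

What does the change do to the barrier? On which member lies below: the blind forecast that the methyl member would have the lower barrier holds: the barrier in electronic energy at B3LYP-D3/TZVP in the gas phase (above the reactant as the data set optimised it on its own) for the hydrogen member, 70.1 kcal/mol, is higher than that for the methyl member, 65.4 kcal/mol. The calculation finds that the barrier in electronic energy at B3LYP-D3/TZVP in the gas phase (above the reactant as the data set optimised it on its own) of the methyl member lies 4.7 kcal/mol below that of the hydrogen member. On the size of the gap: the blind forecast of 2.0 kcal/mol for the gap by which the methyl member would lie below the other, both barriers taken in electronic energy at B3LYP-D3/TZVP in the gas phase (above the reactant as the data set optimised it on its own), came out 2.7 kcal/mol too small.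

What do the two transition states show? Here by bond order is meant the Wiberg bond order in the IAO basis, by charge the IAO charge, at B3LYP-D3(BJ)/def2-SVP on the data set's geometries. The varied group stands on N6. For the methyl member the calculation finds that at the transition state of the methyl member, C7-N4 is further along than N6-C7. For the hydrogen member, C7-N4 is further along than N6-C7 at the transition state of the hydrogen member. On the position of the saddle points, the transition state is late in both members.

What charge sits on the atom that carries the varied group? The calculation finds that the charge on N6 at the transition state of the methyl member, -0.20 e, is more positive than that at the transition state of the hydrogen member, -0.36 e.

What do the members share? By the calculation, the two members are about the same in the mean share of their change in bond order that the two forming and breaking bonds have made, the charge on C7, the charge on N4 and the synchronicity, all at the transition state.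

What does the product side cost? The calculation finds that the reaction energy in electronic energy at B3LYP-D3/TZVP in the gas phase (between the molecules of the two sides, each as the data set optimised it on its own) for the hydrogen member, 20.4 kcal/mol, is lower than that for the methyl member, 24.7 kcal/mol.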